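In `Br[C:4]([CH:5]=[CH2:6])=[CH2:9].Fc1ccc([CH:2]=[O:3])cc1>>Fc1ccc([C@H:2]2[CH2:9][C:4](Br)=[CH:5][CH2:6][O:3]2)cc1` two bonds have to be made: C9-C2 and C6-O3. C9 is the methylene end next to C4, which carries the bromine, and C6 is the methylene end of the vinyl arm. C2 is the aldehyde carbon and O3 its oxygen. The drawn bonds change with them: C2-O3 drops to a single bond, C9-C4 drops to a single bond, C5-C6 drops to a single bond, and C4-C5 rises to a double bond. The bromine stays on C4, and the fluorinated benzene ring stays on C2. Read around the product ring, the atoms run C2, C9, C4, C5, C6, O3, a ring of six.

The step drawn here, read from left to right, is a hetero-Diels-Alder reaction of a diene with a heterodienophile.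

At the transition state the reacting atoms form a ring of six atoms, and its shape is endo.

What, then, is the barrier of this step? One saddle point stands between the two ends of the path, yet its height can be quoted in several ways. From which zero is it counted, and what does each level make of the same structures?

A convention comes before any figure: energies are given in electronic energy at ωB97M-V/def2-TZVP//B3LYP-D3(BJ)/def2-SVP in the gas phase, unless something else is named, and a barrier is counted from the separated molecules. The calculation finds a 24.4 kcal/mol barrier at ωB97M-V/def2-TZVP//B3LYP-D3(BJ)/def2-SVP in the gas phase, in electronic energy, above the separated molecules for the step.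

What other starting point does the path offer? The two molecules also form a complex, the minimum at the reactant end of the path. Taken from that minimum, the same saddle point carries a 28.3 kcal/mol barrier at ωB97M-V/def2-TZVP//B3LYP-D3(BJ)/def2-SVP in the gas phase, in electronic energy, above the complex of the two partners.

On the level that supplied the geometries, how far apart do the two zeros lie? Counted from the complex of the two partners the barrier in electronic energy at B3LYP-D3(BJ)/def2-SVP in the gas phase is 5.6 kcal/mol higher than counted from the separated molecules. One caution: in a basis of this size each partner borrows the other's basis functions once the two are close, which lowers the complex and the transition state by a few kcal/mol against the separated molecules (basis-set superposition).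

The next question holds the structures still. What does each level make of them? Level after level on the same structures (the saddle point and the minima on both sides, from B3LYP-D3(BJ)/def2-SVP), the barrier in electronic energy above the separated molecules in the gas phase reads 19.2 kcal/mol at B3LYP-D3(BJ)/def2-SVP, 29.5 kcal/mol at B3LYP/6-31G(d), 23.1 kcal/mol at B3LYP-D3(BJ)/def2-TZVP, 24.2 kcal/mol at M06-2X/def2-TZVP and 24.4 kcal/mol at ωB97M-V/def2-TZVP.

What does each move away from the level of the geometries amount to? Set against B3LYP-D3(BJ)/def2-SVP, B3LYP/6-31G(d)//B3LYP-D3(BJ)/def2-SVP raises the barrier, counted from the separated molecules, by 10.3 kcal/mol, both in electronic energy in the gas phase. Next, set against B3LYP-D3(BJ)/def2-SVP, B3LYP-D3(BJ)/def2-TZVP//B3LYP-D3(BJ)/def2-SVP raises the barrier, counted from the separated molecules, by 3.9 kcal/mol, both in electronic energy in the gas phase. Then, set against B3LYP-D3(BJ)/def2-SVP, M06-2X/def2-TZVP//B3LYP-D3(BJ)/def2-SVP raises the barrier, counted from the separated molecules, by 5.0 kcal/mol, both in electronic energy in the gas phase.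

Where does the step lead, once `Fc1ccc([C@H:2]2[CH2:9][C:4](Br)=[CH:5][CH2:6][O:3]2)cc1` stands at the end of the path? The ring is closed, and its one carbon-carbon double bond is C4-C5, with the bromine still on C4. The calculation has a reaction energy of -17.2 kcal/mol at B3LYP-D3(BJ)/def2-SVP in the gas phase, in electronic energy, between the minima at the two ends of the path. The path closes on a reaction energy of -20.3 kcal/mol at ωB97M-V/def2-TZVP//B3LYP-D3(BJ)/def2-SVP in the gas phase, in electronic energy, between the minima at the two ends of the path.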